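The bonds to make in `Cl[C:3]#[N+:4][O-:5].C[C:1](c1ncco1)=[S:8]>>C[C@:1]1(c2ncco2)[O:5][N:4]=[C:3](Cl)[S:8]1` are two: C3-S8, joining the carbon of the nitrile oxide to the sulfur of the thioketone, and O5-C1, joining the oxygen of the nitrile oxide to the thiocarbonyl carbon. On the bench these are two small, plain molecules. The nitrile oxide is a chain of C3, N4 and O5, with chlorine on C3, a triple bond between C3 and N4, a formal plus charge on N4 and a formal minus charge on O5. The thioketone has a double bond between C1 and S8. C1 carries a methyl group and an oxazole ring, attached through the ring carbon that stands between the ring nitrogen and the ring oxygen. As the two new bonds close, C3-N4 goes from a triple to a double bond and S8-C1 drops to a single bond. What is new in the product is a ring of five atoms, made up of C1, O5, N4, C3 and S8. C1 now bears both O5 and S8, C3 bears S8 beside its chlorine, and neither N4 nor O5 carries a formal charge.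

As drawn, this reaction is a 1,3-dipolar cycloaddition of a nitrile oxide to a thiocarbonyl group; a card (the numbers of one class's reactions, counted together) of that class is counted over 34 such reactions that we have computed ourselves; they all pair a nitrile oxide with a thioaldehyde whose thioformyl group stands on a saturated carbon or an aromatic ring, or a thioketone; they have 11 to 21 non-hydrogen atoms in all. Energies are electronic energies at ωB97M-V/def2-TZVP//B3LYP-D3(BJ)/def2-SVP in the gas phase; a barrier counts from the separated molecules. From 1.7 kcal/mol to 5.5 kcal/mol run the middle eight tenths of the card's barriers; the median of all is 3.5 kcal/mol. On its own members, one left out at a time, the card's estimate errs by 1.2 kcal/mol on the mean and stays within two kcal/mol for 79% of them. The card's estimate for this reaction, made without it, comes to 3.6 kcal/mol. Calculated, this reaction's barrier is 1.8 kcal/mol. This barrier lies at the lower edge of the span in which eight of ten of the card's barriers lie, within 0.1 kcal/mol of that end. By 1.8 kcal/mol the estimate is too high: a miss larger than the card's mean error, 1.2 kcal/mol. At the saddle point, C3-S8 measures 2.35 Å to 2.49 Å in eight of ten of the card's reactions, 2.43 Å by the card's estimate and 2.47 Å in the calculation; O5-C1 measures 2.34 Å to 2.57 Å in eight of ten of the card's reactions, 2.47 Å by the card's estimate and 2.57 Å in the calculation.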